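Which bonds have to be made and broken in `FC(F)(F)[C@@H:3]([CH:2]=[CH2:1])[O:8][C:6]#[N:9]>>FC(F)(F)/[CH:3]=[CH:2]\[CH2:1][N:9]=[C:6]=[O:8]`?

N9-C1 has to form and O8-C3 has to break. As drawn, from left to right, this step is a [3,3]-sigmatropic rearrangement of an allylic cyanate or thiocyanate to an isocyanate or isothiocyanate. The reactant carries O8 on C3, and O8 bears the cyano group, whose carbon C6 is triple-bonded to N9. C3 also holds one hydrogen, the trifluoromethyl group and C2, and C2 is double-bonded to the methylene end C1. C2-C1 drops to a single bond, and C3-C2 rises to a double bond, on which the trifluoromethyl group and C1 stand cis as drawn. C6-O8 rises to a double bond, and N9-C6 drops from a triple to a double bond. C3, a stereocentre in the reactant, is an alkene carbon in the product. At the saddle point the reacting atoms form a ring of six atoms.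

Barriers are heights above the reactant at its lowest located minimum; all barriers rest on electronic energies from B3LYP-D3(BJ)/def2-SVP; a solvent model enters by single points alone, on the geometries optimised in the gas phase. For this step a barrier of 15.5 kcal/mol in a conductor-like polarizable continuum model of acetonitrile stands beside one of 14.7 kcal/mol in the SMD (solvation model based on density) continuum model of acetonitrile, and the shift is -0.8 kcal/mol. Across the 384 steps counted in this class, the same change of model shifts the barrier by -0.7 kcal/mol in the median, and by -1.3 kcal/mol to -0.3 kcal/mol in eight of ten; this step belongs to those counted and lies within that span. With a further step of the class in view, the class's rule gives that step's barrier in the SMD model of acetonitrile as the one in the conductor-like model of acetonitrile less 0.7 kcal/mol, plus or minus 0.6 kcal/mol, the farthest that the span runs from its median; the margin is on the shift alone, not on how true either model is; more than half of the median shift is margin here (0.6 kcal/mol of 0.7 kcal/mol): the direction carries to a further step, the size much less so. For the step at hand, 15.5 kcal/mol less 0.7 kcal/mol gives 14.8 kcal/mol; computed in the SMD model of acetonitrile, the barrier is 14.7 kcal/mol; the two lie 0.1 kcal/mol apart, inside the margin; with nothing taken off the gap would be 0.8 kcal/mol.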